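Take the drawing as it stands: `[CH:5]#[N+:1][CH2-:3].C[C:7](C1CCC1)=[CH2:9]>>C[C@@:7]1(C2CCC2)[CH:5]=[N:1][CH2:3][CH2:9]1`. On the left partner, C5 carries a single hydrogen and is tied to N1 by a triple bond. N1 bears the positive charge, and next to it stands C3, a methylene end with the negative charge. On the alkene, C9 is a bare methylene end, while C7 carries a methyl group and a cyclobutyl group. Every substituent of the alkene stands on that one carbon.

The step drawn here, read from left to right, is a 1,3-dipolar cycloaddition of a nitrile ylide to an alkene.

Two bonds form, C5-C7 and C3-C9. C5 ends up joined to the carbon with the two groups, and C3 to the bare methylene end. The C7-C9 double bond drops to a single bond, and the C5-N1 triple bond drops to a double bond. C7 then has four carbon neighbours: the methyl group, the cyclobutyl group, C5 and C9. The new ring in the product has five members, one of them a nitrogen.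

For anyone planning to make this ring, the open points concern the path between the two ends. For what comes next, unless something else is named, barriers are counted from the complex of the two partners and given in electronic energy, in the gas phase, at B3LYP-D3(BJ)/def2-SVP. Also, the bond orders are of Wiberg's kind, in the IAO basis.

Where on the way from the two partners to the ring does the transition state lie? 33% of the stretch of the path in which the bonds change lies before the transition state. In the calculation, the atoms to watch at this place are C5 and C7, then C3 and C9. Once 33% of the stretch of the path in which the bonds change lies behind, the electronic energy at B3LYP-D3(BJ)/def2-SVP in the gas phase has come to 12.0 kcal/mol above the complex of the two partners; C5-C7 measures 2.43 Å (bond order 0.23), C3-C9 measures 2.44 Å (0.26).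

How far have the two new bonds come there? At the transition state the two forming bonds stand, on average, at 25% of their change in bond order; under 40% counts as early and over 60% as late, so it is early; the per cent of the stretch measures something else, the place on the way. And which of C5-C7 and C3-C9 has come further at that place? At the transition state, C3-C9 and C5-C7 are about equally far along.

How high is the top? The calculation gives a 12.0 kcal/mol barrier at B3LYP-D3(BJ)/def2-SVP in the gas phase, in electronic energy, above the complex of the two partners. Beside it stands a 13.9 kcal/mol barrier at ωB97M-V/def2-TZVP//B3LYP-D3(BJ)/def2-SVP in the gas phase, in electronic energy, above the complex of the two partners.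

Do C5-C7 and C3-C9 change together or one after the other? Along the path C3-C9 and C5-C7 change together. C3-C9 reaches half of its change at 49% of the stretch of the path in which the bonds change, and C5-C7 reaches half of its change at 53% of that stretch. The path has a single stage.

Then come back to C5-C7 and C3-C9. Once 73% of the stretch of the path in which the bonds change lies behind, the electronic energy at B3LYP-D3(BJ)/def2-SVP in the gas phase has come to 16.5 kcal/mol below the complex of the two partners; C5-C7 measures 1.99 Å (bond order 0.73), C3-C9 measures 1.96 Å (0.82). At 73% of that stretch the path is not yet at its end: the energy there lies 46.6 kcal/mol above the minimum at the product end of the path. The step as drawn carries a -63.1 kcal/mol reaction energy at B3LYP-D3(BJ)/def2-SVP in the gas phase, in electronic energy, between the minima at the two ends of the path. B3LYP-D3(BJ)/def2-SVP puts this step's reaction energy too high: on the same geometries ωB97M-V/def2-TZVP gives -70.5 kcal/mol.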